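Question: how does the transfer of two hydrogens from `C=C` to `NC#CO` run along its path, where does its transition state lie, and what does it cost?

Read the structures as drawn. In `N[C:6]#[C:9]O` the two carbons of the triple bond each bear one group: an amino group sits on C6 and a hydroxyl group sits on C9. In `[CH2:7]=[CH2:8]` the carbons C7 and C8 bear hydrogens only, among them H7 on C7 and H8 on C8. The products are `[CH:7]#[CH:8]` and `N/[CH:6]=[CH:9]\O`. Two bonds form, C9-H8 and C6-H7. Two bonds break, C8-H8 and C7-H7. C8-C7 rises to a triple bond, and C9-C6 drops to a double bond. The reacting atoms C7, C8, H8, C9, C6 and H7 make up a ring of six atoms at the transition state.

What would one expect from these structures alone? The forecaster reasoned that moving one hydrogen alone would leave a radical pair or an ion pair. It thought that either would be out of reach in the gas phase, so the path should have no intermediate and should run in one stage through one saddle point. The forecaster argued that both partners would have to distort and that the bonds from carbon to hydrogen in the ethene partner would have to stretch before the new bonds give anything back, so it expected a high barrier. The forecaster judged that the two groups on the alkyne could help but would not make the transfer easy. It expected a central transition state. For H7, the forecaster pictured that the new bond to C6 would develop before the old bond to C7 is given up.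

Now the path itself. Two conventions come in front: the level is B3LYP-D3(BJ)/def2-SVP in the gas phase and the energies are given in electronic energy, unless something else is named; a barrier is counted from the complex of the two partners, and by bond order is meant the Wiberg bond order in the IAO basis.

Look at the reactant end of the stretch, at the distances from H8 and H7 to the alkyne carbons. 3% into the stretch of the path in which the bonds change, the electronic energy at B3LYP-D3(BJ)/def2-SVP in the gas phase stands at 29.7 kcal/mol above the complex of the two partners; C9-H8 is 1.90 Å long (bond order 0.05), C6-H7 is 1.90 Å long (0.05), C8-H8 is 1.08 Å long (0.90), C7-H7 is 1.11 Å long (0.90).

Where on this stretch is the top? The transition state comes at 41% of the stretch of the path in which the bonds change. On its position among the bond changes, the blind forecast that the transition state would be central holds: judged by how far the bond changes have come, the transition state is central. The calculation puts the top of the climb at a barrier in electronic energy above the complex of the two partners at B3LYP-D3(BJ)/def2-SVP in the gas phase that comes to 56.2 kcal/mol. A second level on the same geometry yields a barrier in electronic energy above the complex of the two partners at ωB97M-V/def2-TZVP//B3LYP-D3(BJ)/def2-SVP in the gas phase that comes to 62.9 kcal/mol. The blind forecast of 55.0 kcal/mol for the barrier in electronic energy above the complex of the two partners at B3LYP-D3(BJ)/def2-SVP in the gas phase was 1.2 kcal/mol too low, which counts as a hit.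

Beyond the top, the thing to look at is where the two hydrogens stand between their old and their new carbons. 75% into the stretch of the path in which the bonds change, the electronic energy at B3LYP-D3(BJ)/def2-SVP in the gas phase stands at 32.8 kcal/mol above the complex of the two partners; C9-H8 is 1.09 Å long (bond order 0.86), C6-H7 is 1.11 Å long (0.84), C8-H8 is 1.74 Å long (0.08), C7-H7 is 1.74 Å long (0.09).

Do the bonds of one kind move as a pair? For the two new bonds, along the path C9-H8 and C6-H7 change together. For the two old ones, along the path C8-H8 and C7-H7 change together. As to the number of stages, the blind forecast that the path would run in one stage holds: the path runs in one stage. Now the sequence within the motion of H7. The forecast that C6-H7 would change before C7-H7 along the path stays open: the calculation does not settle it.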